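`C[C:7](=[O:1])[N:8](N)[CH2:6]O`

An acetyl group and a hydroxymethyl group share the nitrogen N8, which also carries an amino group: `C[C:7](=[O:1])[N:8](N)[CH2:6]O>>C/[C:7]([O:1][CH2:6]O)=[N:8]\N`. The class of this step gathers steps that start from one molecule, drawn from two public data sets and recomputed alike, in each of which, as here, a carbon-oxygen bond forms, a carbon-nitrogen bond breaks, a carbon-nitrogen single bond becomes a double bond and a carbon-oxygen double bond becomes a single bond. The class takes in which changing bonds share an atom and leaves out all else in a structure; in size the members go up to 10 non-hydrogen atoms.

What surrounds each reacting atom in the reactant `C[C:7](=[O:1])[N:8](N)[CH2:6]O`? This molecule is a hydrazide. C7 is the carbonyl carbon of the acetyl group, and it bears a methyl group, the double-bonded O1 and N8. N8 has three neighbours: C7, C6 and the nitrogen of the amino group. C6 is a methylene carbon between N8 and a hydroxyl oxygen. O1 has C7 as its sole neighbour.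

Which bonds change? The methylene carbon C6 passes from N8 to O1: C6-O1 forms and C6-N8 breaks. N8-C7 rises to a double bond, and C7-O1 drops to a single bond. Reactant and product are isomers.

What do the reacting atoms form on the way? At the saddle point C6, N8, C7 and O1 form a ring of four atoms.

What is new in the product `C/[C:7](=[N:8]\N)[O:1][CH2:6]O`? O1 now links C7 to C6. C6 carries O1 and the hydroxyl oxygen, C7 carries O1 and a double bond to N8, and N8 has the amino nitrogen as its other neighbour.

Both barriers are electronic energies in the gas phase, counted from the minimum at the reactant end of the path, on geometries from B3LYP-D3(BJ)/def2-SVP. Between B3LYP/def2-SVP and B3LYP-D3(BJ)/def2-SVP this step's barrier moves by +0.7 kcal/mol: from 60.8 kcal/mol to 61.5 kcal/mol. Of its class 122 steps are computed alike: for them that move has a median of +0.3 kcal/mol, and eight of ten lie between -0.5 kcal/mol and +1.0 kcal/mol: this step lies inside that span. In the median the class hardly moves, by +0.3 kcal/mol: what matters is the allowance; what carries over to a next step computed alike is the barrier at B3LYP/def2-SVP plus the class's median, with an allowance of 0.8 kcal/mol, as an estimate of the barrier at B3LYP-D3(BJ)/def2-SVP: of the steps counted, eight of ten or more bear that out. Taken as it is, this step's barrier at B3LYP/def2-SVP misses the one at B3LYP-D3(BJ)/def2-SVP by 0.7 kcal/mol; once the median is added the distance is 0.4 kcal/mol (the sum: 61.1 kcal/mol): within the allowance. This step is one of the 122 steps counted.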